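Which bonds does this step make, which does it give up, and what stands at each reacting atom?

In `C[Si](C)(C)[CH:1]=[C:4]=O.CC(C)[CH:8]=[O:2]>>CC(C)[C@H:8]1[C@H:1]([Si](C)(C)C)[C:4](=O)[O:2]1`, C1-C8 and C4-O2 have to form, and C1-C4 and C8-O2 each drop to a single bond. As drawn, from left to right, this step is a [2+2] cycloaddition of a ketene with a carbonyl compound to a beta-lactone.

The left side holds two molecules. The first is trimethylsilylketene, `C[Si](C)(C)[CH:1]=[C:4]=O`, a chain of C1, C4 and a terminal oxygen joined by two double bonds; C1 carries one hydrogen and the trimethylsilyl group, attached through its silicon atom, and C4 bears the terminal oxygen. The second is isobutyraldehyde, `CC(C)[CH:8]=[O:2]`, in which the carbonyl carbon C8 carries one hydrogen and an isopropyl group, and O2 is the carbonyl oxygen.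

The right side holds one molecule, `CC(C)[C@@H:8]1[O:2][C:4](=O)[C@H:1]1[Si](C)(C)C`, with a four-membered ring of C1, C4, O2 and C8. O2 is the ring oxygen, bonded to both C4 and C8. C4 is the lactone carbonyl carbon, with the terminal oxygen of the ketene as its carbonyl oxygen outside the ring. C1 and C8 are neighbouring stereocentres, each drawn with a defined configuration.

Reaction energies are differences between the separate, relaxed molecules of the two sides; the geometries come from B3LYP-D3(BJ)/def2-SVP and stay the same at both levels; the comparison is of electronic energies in the gas phase. This step's reaction energy is -26.8 kcal/mol at B3LYP-D3(BJ)/def2-SVP and -20.1 kcal/mol at B3LYP-D3(BJ)/def2-TZVP: the reaction energy shifts by +6.7 kcal/mol. Over 383 counted steps of this class, the median shift is +6.3 kcal/mol and eight of ten fall between +5.4 kcal/mol and +7.4 kcal/mol; among those counted, this step lies inside that span. For a further step in this class, the reaction energy at B3LYP-D3(BJ)/def2-TZVP is estimated as the one at B3LYP-D3(BJ)/def2-SVP plus 6.3 kcal/mol; 1.1 kcal/mol is the margin (how far that span reaches from its median); such a margin covers the move from one level to the other and says nothing of the error left at the second. For this step the rule yields -26.8 kcal/mol plus 6.3 kcal/mol, that is -20.5 kcal/mol; the calculation at B3LYP-D3(BJ)/def2-TZVP has -20.1 kcal/mol, 0.4 kcal/mol away, inside the margin.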